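`C[C:9]1=[C:7](N)[O:5][CH2:6]1`

Two bonds have to break in this step, C6-C9 and C7-O5, and no new bond has to be made. The starting structure `C[C:9]1=[C:7](N)[O:5][CH2:6]1` is a ring of four members, O5, C6, C9 and C7. C9 carries a methyl group and C7 an amino group, and these two carbons are joined by a double bond as drawn. O5 is bonded to C7 and to the methylene carbon C6, which in turn is bonded to C9. Once C6-C9 breaks and C7-O5 breaks, the molecule falls into two fragments. In one fragment, C6-O5 rises to a double bond, which gives `C=O`. In the other, C7-C9 goes from the drawn double bond to a triple bond, which gives `CC#CN`, still with its methyl and amino groups. At the saddle point the reacting atoms form a ring of four atoms.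

The saddle point and the minima on both sides of it were optimised at B3LYP-D3(BJ)/def2-SVP; every other level enters as a single point on those structures. How high is the barrier of this cleavage at the level of the optimisation? What do the other levels give for the same saddle point? How much energy separates the two ends of the path? A convention is needed for the energies: what follows is electronic energy at B3LYP-D3(BJ)/def2-SVP in the gas phase wherever nothing else is named, with each barrier counted from the minimum at the reactant end of the path.

For the barriers, keeping the structures of the saddle point and of the minima on both sides as B3LYP-D3(BJ)/def2-SVP gave them, the barrier in electronic energy above the minimum at the reactant end of the path in the gas phase is 58.3 kcal/mol at B3LYP-D3(BJ)/def2-SVP, 58.9 kcal/mol at B3LYP/def2-SVP and 58.0 kcal/mol at M06-2X/def2-TZVP.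

The reaction energies come next. The level of the optimisation yields a 22.7 kcal/mol reaction energy in electronic energy between the minima at the two ends of the path at B3LYP-D3(BJ)/def2-SVP in the gas phase. The second level leads to a 22.5 kcal/mol reaction energy in electronic energy between the minima at the two ends of the path at B3LYP/def2-SVP//B3LYP-D3(BJ)/def2-SVP in the gas phase. The third level has a 22.4 kcal/mol reaction energy in electronic energy between the minima at the two ends of the path at M06-2X/def2-TZVP//B3LYP-D3(BJ)/def2-SVP in the gas phase.

The shifts of the barrier are taken in that order of levels. Set against B3LYP-D3(BJ)/def2-SVP, B3LYP/def2-SVP//B3LYP-D3(BJ)/def2-SVP moves the barrier, counted from the minimum at the reactant end of the path, by 0.6 kcal/mol, which counts as about the same, both in electronic energy in the gas phase. Set against B3LYP-D3(BJ)/def2-SVP, M06-2X/def2-TZVP//B3LYP-D3(BJ)/def2-SVP moves the barrier, counted from the minimum at the reactant end of the path, by 0.3 kcal/mol, which counts as about the same, both in electronic energy in the gas phase.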